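`O=[C:4]1[CH2:2][CH:6]=[C:9](c2ncco2)[CH2:7][O:1]1`

A: What has to be broken and made at C2, C4, C7 and O1 in `O=[C:4]1[CH2:2][CH:6]=[C:9](c2ncco2)[CH2:7][O:1]1>>O=[C:4]=[O:1].c1coc([C:9]([CH:6]=[CH2:2])=[CH2:7])n1`?

B: Two bonds break, C2-C4 and C7-O1, and both belong to the ring on the left. The step drawn here, read from left to right, is a retro-hetero-Diels-Alder loss of carbon dioxide from a 3,6-dihydro-2-pyranone to a diene. The reactant `O=[C:4]1[CH2:2][CH:6]=[C:9](c2ncco2)[CH2:7][O:1]1` has a six-membered ring made of O1, C4, C2, C6, C9 and C7. C4 is the carbonyl carbon of a cyclic ester: it carries a doubly bonded oxygen outside the ring and a single bond to the ring oxygen O1, which is joined to C7. C2 and C7 are methylene carbons, and C2 stands between C4 and C6. C6 bears one hydrogen and is doubly bonded to C9. C9 carries an oxazole ring, joined through the ring carbon between nitrogen and oxygen. On the right stand two molecules. Carbon dioxide `O=[C:4]=[O:1]` holds C4, O1 and the carbonyl oxygen. O1-C4 rises to a double bond. The diene `[CH2:2]=[CH:6][C:9](=[CH2:7])c1ncco1` is the four-carbon chain C2, C6, C9, C7 with the oxazole ring on C9. C2-C6 rises to a double bond, C9-C7 rises to a double bond, and C6-C9 drops to a single bond. No two atoms that were apart become bonded.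

Only the level of the energy changes: the geometries are those of B3LYP-D3(BJ)/def2-SVP; the comparison is of electronic energies in the gas phase; by reaction energy is meant the difference between the separate, relaxed molecules of the two sides. This step's reaction energy reads 0.9 kcal/mol at B3LYP/def2-SVP and 4.6 kcal/mol at B3LYP-D3(BJ)/def2-SVP, a shift of +3.7 kcal/mol. Over 492 counted steps of this class, the shift has its median at +4.3 kcal/mol; +3.6 kcal/mol to +5.9 kcal/mol holds eight of ten; this step, one of those counted, lies inside that span. As to a further step of the class, its reaction energy at B3LYP/def2-SVP plus 4.3 kcal/mol stands for the one at B3LYP-D3(BJ)/def2-SVP; the margin is 1.6 kcal/mol, that span's farthest reach from its median; the margin tells how well the one level can stand in for the other in this class, not how accurate either is. Applied to this step, the rule turns 0.9 kcal/mol into 5.2 kcal/mol (plus 4.3 kcal/mol); the value computed at B3LYP-D3(BJ)/def2-SVP is 4.6 kcal/mol, 0.6 kcal/mol away, inside the margin.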